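`C[C:7](=O)[O:8]/[CH:3]=[CH:1]\[CH:5]=[N:9]\Cc1ccccc1>>C[C:7](=O)[N:9](Cc1ccccc1)/[CH:5]=[CH:1]\[CH:3]=[O:8]`

`C[C:7](=O)[O:8]/[CH:3]=[CH:1]\[CH:5]=[N:9]\c1cc(F)cc(F)c1>>C[C:7](=O)[N:9](c1cc(F)cc(F)c1)/[CH:5]=[CH:1]\[CH:3]=[O:8]`

The two reactions shown share their class: either one, taken from left to right as drawn, is a 1,5-shift of an acyl group from oxygen to nitrogen.

The two reactions differ in one place, the group on N9: the benzyl member carries a benzyl group there, the 3,5-difluorophenyl member a 3,5-difluorophenyl group. The left-hand side of each reaction is an open chain. An acetyl group, with its carbonyl carbon C7, is bound through O8 to C3; C3 is double-bonded to C1, C1 is singly bonded to C5, and C5 is double-bonded to N9. The right-hand side of each reaction holds an amide and an aldehyde in one chain: N9 bears the acetyl group, and O8 is the aldehyde oxygen on C3. In both members the right-hand side has the new bond N9-C7, and O8-C7 is lost. C3-O8 rises to a double bond, and so does C5-C1. N9-C5 drops to a single bond, and so does C1-C3. The varied group stands on N9 on both sides of each reaction, and N9 is an atom whose bonds change. In the benzyl member a methylene carbon links N9 to the phenyl ring, which places the ring next to that atom. In the 3,5-difluorophenyl member a ring carbon is bound directly to N9, and the two fluorine atoms stand further off, on ring carbons meta to it.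

Both reaction energies are defined alike: the difference between the reactant and the product, each at its lowest located minimum, with the left-hand side subtracted; lower means more negative or less positive, and a lower member is named only where the two differ by more than 1.0 kcal/mol; only the level changes; the reaction energies stay electronic and in the gas phase; structures are not part of the comparison: reactants and products are those optimised at B3LYP-D3(BJ)/def2-SVP for both levels. The reaction energies at B3LYP/def2-SVP are -2.1 kcal/mol (the benzyl member) and 2.1 kcal/mol (the 3,5-difluorophenyl member): a difference of 4.2 kcal/mol, and the benzyl member lies lower. For the reaction energy at B3LYP-D3(BJ)/def2-SVP the calculation returns -8.5 kcal/mol for the benzyl member and -3.5 kcal/mol for the 3,5-difluorophenyl member; the two differ by 5.0 kcal/mol, with the benzyl member the lower. The 3,5-difluorophenyl member's reaction energy less the benzyl member's equals the energy of an exchange on paper, in which the 3,5-difluorophenyl member's reaction runs forwards and the benzyl member's backwards. On going from B3LYP/def2-SVP to B3LYP-D3(BJ)/def2-SVP the reaction energy of the benzyl member shifts by -6.4 kcal/mol, the one of the 3,5-difluorophenyl member by -5.6 kcal/mol: the difference goes from +4.2 kcal/mol to +5.0 kcal/mol, a change of 0.8 kcal/mol. Within the class (170 counted pairs from 149 reactions), the median sizes are 2.9 kcal/mol for the shift of a reaction energy and 0.6 kcal/mol for the change of a difference; in eight pairs out of ten the change stays at 2.2 kcal/mol or less; a lower member can be named at B3LYP/def2-SVP in 112 pairs: at B3LYP-D3(BJ)/def2-SVP the same member is lower in 101, the other in none, and the call is too close in 11; this pair is part of that count. In the case of one more pair from this class, carry the difference at B3LYP/def2-SVP over unchanged; eight times out of ten the difference at B3LYP-D3(BJ)/def2-SVP lies within 2.2 kcal/mol of that; of the 112 ranked pairs the ranking survives in 101; one reaction energy alone shifts by 2.9 kcal/mol in the median, at least double the 0.6 kcal/mol of a difference; what is measured is the change of level, not the error of either level. The rule, applied to this pair, misses by 0.8 kcal/mol, within the 2.2 kcal/mol allowed; at B3LYP/def2-SVP as at B3LYP-D3(BJ)/def2-SVP, the lower reaction energy belongs to the benzyl member.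

How often such an estimate holds was counted on some computed cases of the class; for further cases it may hold less often.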